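At the reactant end of the path, before any bond has started to change, the molecule is `CO[B:9](OC)[CH2:4][C:1](C1CCCC1)=[O:7]`. The other end of the path holds `CO[B:9](OC)[O:7][C:1](C1CCCC1)=[CH2:4]`. As drawn, from left to right, this step is a 1,3-shift of boron from carbon to oxygen in an alpha-boryl ketone.

Take the reactant atom by atom. C1 is the carbon of a ketone, and O7 is its oxygen, joined to C1 by a double bond. C1 has two other neighbours: C4 and a cyclopentyl group. C4 is a methylene carbon with two hydrogens, and it stands between C1 and B9. B9 is the boron. Besides C4 it carries two methoxy groups, each attached through its oxygen, so the boron has three neighbours here: one carbon and two oxygens. O7 has C1 as its only neighbour. The four reacting atoms lie in an open chain as drawn, in the sequence B9, C4, C1, O7, with the boron at one end and the ketone oxygen at the other.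

Now the product. B9 has three oxygens around it: O7 and the two methoxy oxygens. It has lost its carbon neighbour. O7 now has two neighbours, B9 and C1. C1 and C4 share a double bond, and C4 is a methylene end that keeps its two hydrogens. C1 keeps the cyclopentyl group.

Four bonds are involved between these two structures. The B9-O7 bond forms. The B9-C4 bond breaks. C4-C1 rises to a double bond. C1-O7 drops to a single bond. That makes one new bond and one lost bond, with the two bonds of the chain's carbon core changing their order in the same step.

The remaining groups stay as they are drawn at both ends. The two methoxy groups remain on B9, and the two hydrogens remain on C4. The cyclopentyl group is a saturated ring of five carbons, and it appears unchanged on both sides of the reaction. Reactant and product contain the same atoms, so the two are isomers.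

How far along the path from this ketone to this product does the saddle point lie?

Counted from the minimum at the reactant end of the path, the energies are electronic, at B3LYP-D3(BJ)/def2-SVP in the gas phase; how far a bond has come is measured by the share made of its change in Wiberg bond order from end to end of the path. This step's barrier is 27.8 kcal/mol and its reaction energy -9.8 kcal/mol. The saddle point in numbers: B9-O7 1.58 Å (bond order 0.66) and B9-C4 1.89 Å (bond order 0.50). 53%: so far, on the mean, the two forming and breaking bonds have come at the saddle point; over 32 steps of the class, computed alike, the median is 52%, and the middle eight tenths run from 50% to 54%: this step lies at the upper edge of that span, within a point of its end. Halved at the median of their reaction energies, -14.0 kcal/mol, these steps show a median of 51% at the saddle points of the more downhill half and of 52% in the other half: within a point of each other: in this class the two halves do not part; this step is of the less downhill half. Taken class by class, 116 classes computed alike: the classes' saddle points lie at a median of 27% in the third with the most downhill median reaction energies (-107.7 kcal/mol to -31.9 kcal/mol), 40% in the middle third, 51% in the third at the uphill end (-6.0 kcal/mol to +37.8 kcal/mol); this step's class, at -14.0 kcal/mol, belongs to the middle third; for related steps textbooks know this direction, the more downhill the earlier the saddle point, as the Hammond postulate. Within 2 points of the median of this step's class: there lie eight of ten or more of its steps, and so much a next step of the class has to allow for.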